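`COc1cccc(-c2cc[n:7]cc2)c1.[CH2:2]1[O:5][O:8]1`

Take the bonds to be made and broken, N7-O5 to make, O5-O8 and O5-C2 to break, and read them off `COc1cccc(-c2cc[n:7]cc2)c1.[CH2:2]1[O:5][O:8]1>>COc1cccc(-c2cc[n+:7]([O-:5])cc2)c1.[CH2:2]=[O:8]`. As drawn, from left to right, this step is an oxidation of a pyridine at nitrogen to its N-oxide by a dioxirane. What do you have on the left? One molecule, `COc1cccc(-c2cc[n:7]cc2)c1`, is a pyridine: a six-membered ring in which N7 stands between two ring carbons and carries nothing else. Para to N7, this ring bears a benzene ring, joined to it by a single carbon-carbon bond, and that benzene ring has a methoxy group meta to the link. And the partner? `[CH2:2]1[O:5][O:8]1` is a three-membered ring made of C2, O5 and O8. C2 is a methylene carbon with two hydrogens, bonded to both oxygens, and the two oxygens are bonded to each other by a peroxide link. Which oxygen goes to the nitrogen? O5 does: it gives up both of its ring bonds and ends up on N7, while O8 remains on C2. What is new on the right? In `COc1cccc(-c2cc[n+:7]([O-:5])cc2)c1`, O5 is bonded to N7 alone, N7 bears a formal positive charge and O5 a formal negative charge. The three-membered ring is gone, and O8-C2 rises to a double bond in `[CH2:2]=[O:8]`, where C2 bears its two hydrogens. The geometries come from B3LYP-D3(BJ)/def2-SVP; the barriers, electronic energies in the gas phase, count from the separated molecules. This step's barrier is 23.4 kcal/mol at M06-2X/def2-TZVP and 20.0 kcal/mol at ωB97M-V/def2-TZVP: it moves by -3.4 kcal/mol. In its class 33 steps are computed alike, median move -3.4 kcal/mol; eight of ten moves range from -3.6 kcal/mol to -3.2 kcal/mol: this step lies inside that span. The barrier at ωB97M-V/def2-TZVP of a next step computed alike is estimated by its barrier at M06-2X/def2-TZVP with the class's median added, give or take 0.2 kcal/mol: of the steps counted, eight of ten or more bear that out. This step's own barriers, 23.4 kcal/mol at M06-2X/def2-TZVP and 20.0 kcal/mol at ωB97M-V/def2-TZVP, differ by 3.4 kcal/mol; the median puts the sum at 20.0 kcal/mol, a distance of 0.0 kcal/mol: within the allowance. The 33 steps counted do not include this step.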